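`CC(C)(OC(F)(F)F)[C:3]#[CH:7].C[S:4][OH:8]`

The alkyne has two different ends. C7 is the terminal carbon and carries one hydrogen. C3 carries none and is bonded to a carbon that bears two methyl groups and a trifluoromethoxy group, the latter joined through its oxygen. The other molecule is small: S4 carries a methyl group and O8, and O8 carries H8. The step as drawn is `CC(C)(OC(F)(F)F)[C:3]#[CH:7].C[S:4][OH:8]>>CC(C)(OC(F)(F)F)/[CH:3]=[CH:7]/[S@:4](C)=[O:8]`.

As drawn, from left to right, this step is a syn addition of a sulfenic acid to an alkyne over five centres, giving the vinyl sulfoxide.

Reading across the arrow, H8 leaves O8 and ends up on C3, while S4 ends up on C7. Two bonds form, C3-H8 and C7-S4, and one breaks, O8-H8. C3-C7 is drawn triple on the left and double on the right. S4 keeps its methyl group and its bond to O8, which is drawn double in the vinyl sulfoxide.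

The drawing leaves three things open: where the transition state lies, how high it stands, and how the three bonds keep time with one another. For the energies, the level here is B3LYP-D3(BJ)/def2-SVP in the gas phase and the kind of energy electronic energy, save where another is named; a barrier is measured from the complex of the two partners. For the bonds, by bond order is meant the Wiberg bond order in the IAO basis, by charge the IAO charge.

Take H8, S4 and C7: 50% into the stretch of the path in which the bonds change, the electronic energy at B3LYP-D3(BJ)/def2-SVP in the gas phase stands at 14.3 kcal/mol above the complex of the two partners; C3-H8 is 1.59 Å long (bond order 0.24), C7-S4 is 2.34 Å long (0.39), O8-H8 is 1.07 Å long (0.63).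

Where does the transition state lie? The transition state lies at 52% of the stretch of the path in which the bonds change.

How high does it stand? The calculation finds a barrier of 14.5 kcal/mol at B3LYP-D3(BJ)/def2-SVP in the gas phase, in electronic energy, above the complex of the two partners. Beside it stands a barrier of 16.7 kcal/mol at ωB97M-V/def2-TZVP//B3LYP-D3(BJ)/def2-SVP in the gas phase, in electronic energy, above the complex of the two partners.

H8 is shared between two bonds. Do O8-H8 and C3-H8 change together, or one after the other? Along the path O8-H8 and C3-H8 change together, and O8-H8 and C3-H8 are about equally far along at the transition state.

How does C7-S4 stand against those two at the transition state? At the transition state, C7-S4 is further along than C3-H8, and at the transition state, C7-S4 is further along than O8-H8.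

Where along the stretch does each of the three bonds reach its midpoint? C7-S4 is half changed at 52% of the stretch of the path in which the bonds change; C3-H8 is half changed at 56% of that stretch; O8-H8 is half changed at 56% of that stretch. The path has a single stage.

Is the transition state early or late, going by the bonds? Early or late is judged here by the bond orders: on average the three forming and breaking bonds have come 37% of their way at the transition state (early under 40%, late over 60%), which makes it early; the place on the way, in per cent of the stretch, is a second measure.

Look again at C3, C7 and O8: 99% into the stretch of the path in which the bonds change, the electronic energy at B3LYP-D3(BJ)/def2-SVP in the gas phase stands at 11.6 kcal/mol below the complex of the two partners; C3-H8 is 1.10 Å long (bond order 0.85), C7-S4 is 1.86 Å long (0.83), O8-H8 is 1.91 Å long (0.06).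

From the point at 99% of that stretch the energy has 8.4 kcal/mol yet to fall to the minimum at the product end of the path. The calculation gives a reaction energy of -20.0 kcal/mol at B3LYP-D3(BJ)/def2-SVP in the gas phase, in electronic energy, between the minima at the two ends of the path. Oxidised sulfur needs a larger basis than def2-SVP. This step's reaction energy is better taken from ωB97M-V/def2-TZVP, which on the same geometries gives -28.4 kcal/mol.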